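`CC(C)[C:5](=[CH2:7])[CH2:6][B-:1](F)(F)[N+:8](C)=[CH2:9]`

Six atoms make up the ring in which the bonds change, read around from boron as B1, C6, C5, C7, C9 and N8 in `CC(C)[C:5](=[CH2:7])[CH2:6][B-:1](F)(F)[N+:8](C)=[CH2:9]>>CC(C)[C:5]([CH2:7][CH2:9][N:8](C)[B:1](F)F)=[CH2:6]`. In the reactant B1 carries a formal negative charge and N8 a formal positive one; in the product both are neutral. The step drawn here, read from left to right, is a transfer of the allyl group from boron to the imine carbon within the adduct of an allylborane with an imine, over a ring of six, giving an aminoborane.

Which bonds must change? C7-C9 forms and C6-B1 breaks. C5-C6 rises to a double bond. C7-C5 drops to a single bond. N8-C9 drops to a single bond. The shape of the six reacting atoms at the transition state is a chair.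

How high is the saddle point of this step, and which number deserves the name of barrier? For all that comes, unless the sentence names something else, read every energy as electronic energy at ωB97M-V/def2-TZVP on geometries from B3LYP-D3(BJ)/def2-SVP in the gas phase and every barrier as measured from the reactant at its lowest located minimum. The bare electronic energy stands at the start: the saddle point sits at a barrier of 6.6 kcal/mol at ωB97M-V/def2-TZVP//B3LYP-D3(BJ)/def2-SVP in the gas phase, in electronic energy, above the reactant at its lowest located minimum.

What becomes of that number once the zero-point energy is included? The calculation has a barrier of 6.9 kcal/mol at ωB97M-V/def2-TZVP//B3LYP-D3(BJ)/def2-SVP in the gas phase, in electronic energy with zero-point energy, above the reactant at its lowest located minimum.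

And the enthalpy? Here the step has a barrier of 6.2 kcal/mol at ωB97M-V/def2-TZVP//B3LYP-D3(BJ)/def2-SVP in the gas phase, in enthalpy, above the reactant at its lowest located minimum.

What, then, of the free energy? The free energy of activation is the difference in Gibbs free energy between the transition state and the reactant, the quantity that rate theory places in the exponent. The harmonic treatment yields a barrier of 7.9 kcal/mol at ωB97M-V/def2-TZVP//B3LYP-D3(BJ)/def2-SVP in the gas phase, in free energy (harmonic, 1 atm), above the reactant at its lowest located minimum. Going from electronic energy to free energy (harmonic, 1 atm) at B3LYP-D3(BJ)/def2-SVP in the gas phase raises the barrier, counted from the reactant at its lowest located minimum, by 1.3 kcal/mol. For the other standard state, the harmonic treatment yields a barrier of 7.9 kcal/mol at ωB97M-V/def2-TZVP//B3LYP-D3(BJ)/def2-SVP in the gas phase, in free energy (harmonic, 1 M), above the reactant at its lowest located minimum.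

How do the low modes enter? Their treatment brings a barrier of 7.6 kcal/mol at ωB97M-V/def2-TZVP//B3LYP-D3(BJ)/def2-SVP in the gas phase, in free energy (low modes after Grimme, 1 atm), above the reactant at its lowest located minimum. Going from electronic energy to free energy (low modes after Grimme, 1 atm) at B3LYP-D3(BJ)/def2-SVP in the gas phase moves the barrier, counted from the reactant at its lowest located minimum, by 1.0 kcal/mol: the two values count as about the same. The other standard state carries a barrier of 7.6 kcal/mol at ωB97M-V/def2-TZVP//B3LYP-D3(BJ)/def2-SVP in the gas phase, in free energy (low modes after Grimme, 1 M), above the reactant at its lowest located minimum.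

From where is the climb counted? The reactant has its lowest minimum, and the path has a minimum of its own at the reactant end. Counted from the end of the path, the step has a barrier of 6.6 kcal/mol at ωB97M-V/def2-TZVP//B3LYP-D3(BJ)/def2-SVP in the gas phase, in electronic energy, above the minimum at the reactant end of the path.

Where does the step lead?

The step has a reaction energy of -24.2 kcal/mol at ωB97M-V/def2-TZVP//B3LYP-D3(BJ)/def2-SVP in the gas phase, in electronic energy, between the minima at the two ends of the path.

The calculation also reports a reaction energy of -23.3 kcal/mol at B3LYP-D3(BJ)/def2-SVP in the gas phase, in electronic energy, between the minima at the two ends of the path.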